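`C[SiH:2](C)[C:6](c1ccncc1)=[O:4]>>C[SiH:2](C)[O:4][C:6]c1ccncc1`

`C[SiH:2](C)[C:6](C1OCCO1)=[O:4]>>C[SiH:2](C)[O:4][C:6]C1OCCO1`

As drawn, from left to right, either reaction is a 1,2-shift of silicon from carbon to oxygen in an acylsilane.

The single change between the two structures is the group on C6: the 4-pyridyl member carries a 4-pyridyl group there, the 1,3-dioxolan-2-yl member a 1,3-dioxolan-2-yl group. The 4-pyridyl group is a six-membered ring with one nitrogen, joined through the ring carbon opposite that nitrogen. The 1,3-dioxolan-2-yl group is a saturated five-membered ring with two oxygens, joined through the carbon between them. Everything else in the starting materials is the same: each is an acylsilane, with C6 as the carbonyl carbon, double-bonded to O4 and single-bonded to Si2, and Si2 carrying two methyl groups and one hydrogen. In both reactions Si2-O4 forms, Si2-C6 breaks and C6-O4 drops to a single bond. The changed group sits directly on C6, the atom that gives up its bond to silicon, and it stays attached there. The products are siloxycarbenes: C6 ends up with two bonds, one to O4 and one to its ring group, while O4 now holds the dimethylsilyl group.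

The numbers compared are barriers at B3LYP-D3(BJ)/def2-SVP in the gas phase; gaps of 1.0 kcal/mol or less are left uncalled; one set of geometries, from B3LYP-D3(BJ)/def2-SVP, serves both kinds of energy, and the harmonic frequencies come from there too; for either member a barrier is the height above the reactant at its lowest located minimum; to get the zero-point-corrected energy, the harmonic vibrations' zero-point energy is added to the electronic energy.

In electronic energy the barrier is 37.3 kcal/mol for the 4-pyridyl member and 40.7 kcal/mol for the 1,3-dioxolan-2-yl member: the 4-pyridyl member has the lower one, by 3.4 kcal/mol.

In the zero-point-corrected energy one finds a barrier of 36.3 kcal/mol for the 4-pyridyl member and of 39.6 kcal/mol for the 1,3-dioxolan-2-yl member; between the two lies a gap of 3.3 kcal/mol, the 4-pyridyl member being the lower.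

The barriers move by -1.0 kcal/mol for the 4-pyridyl member and by -1.1 kcal/mol for the 1,3-dioxolan-2-yl member between electronic energy and the zero-point-corrected energy; taken as the 1,3-dioxolan-2-yl member's barrier less the 4-pyridyl member's, the gap is +3.4 kcal/mol in electronic energy and +3.3 kcal/mol in the zero-point-corrected energy, a move of 0.1 kcal/mol.

For the 98 pairs counted in this class, which 80 reactions make up, the median size of a barrier's move is 1.0 kcal/mol, that of a gap's move 0.1 kcal/mol; 0.2 kcal/mol or less holds for eight of ten gaps; 60 of the pairs have a gap that is called in electronic energy: in the zero-point-corrected energy the order is kept in 59 of these, turned round in none and too close to call in 1; this pair is among those counted.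

When a further pair of the class is taken up, the gap in the zero-point-corrected energy is usually found within 0.2 kcal/mol of the gap in electronic energy; the barriers themselves move at least twice as far: 1.0 kcal/mol in the median against 0.1 kcal/mol; these numbers are on the change of the kind of energy alone, not on how true the harmonic treatment is.

Here the gap moves by 0.1 kcal/mol and so lies within the 0.2 kcal/mol that eight of ten keep; the 4-pyridyl member has the lower barrier in electronic energy and in the zero-point-corrected energy alike: the order holds.

How often such an estimate holds was counted on some computed cases of the class; for further cases it may hold less often.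

B3LYP-D3(BJ)/def2-SVP puts the electronic barriers too high: on the same geometries ωB97M-V/def2-TZVP gives 30.4 kcal/mol for the 4-pyridyl member and 33.2 kcal/mol for the 1,3-dioxolan-2-yl member.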